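The question: in this step, which bonds are new, which are gone, and what does the calculation give for it? In `[CH2:2]=[O+:3][O-:5].CC/[CH:6]=[CH:8]/C=O>>CC[C@@H:6]1[CH2:2][O:3][O:5][C@H:8]1C=O`, an ethyl group sits on C6 and a formyl group on C8, the two alkene carbons, and each of these carries one hydrogen; C2, the carbon end of the dipole, carries two hydrogens and is double-bonded to O3, which bears the positive formal charge, while O5, bonded to O3, bears the negative one. As drawn, from left to right, this step is a 1,3-dipolar cycloaddition of a carbonyl oxide to an alkene. On the left stand the carbonyl oxide and an aldehyde with an alkene next to its formyl group. On the right stands one molecule, a saturated five-membered ring of two neighbouring oxygen atoms and three carbon atoms. Two bonds are new: C2-C6 forms and O5-C8 forms. No bond breaks as drawn. C2-O3 drops to a single bond, and C6-C8 drops to a single bond. O3 and O5 carry no formal charge on the product side, where C6 and C8 are stereocentres. All energies are electronic energies in the gas phase; both levels are run on one set of geometries, from B3LYP-D3(BJ)/def2-SVP; reaction energies are differences between the separate, relaxed molecules of the two sides. At B3LYP/def2-SVP this step's reaction energy is -57.1 kcal/mol; at B3LYP-D3(BJ)/def2-SVP it is -62.2 kcal/mol: the reaction energy shifts by -5.1 kcal/mol. Among the 241 steps counted for this class, the shift has a median of -5.2 kcal/mol, eight of ten from -6.5 kcal/mol to -4.5 kcal/mol; this step, one of those counted, lies inside that span. For a further step of this class, the estimate of the reaction energy at B3LYP-D3(BJ)/def2-SVP is the value at B3LYP/def2-SVP less 5.2 kcal/mol; 1.3 kcal/mol is the margin, that span's farthest reach from its median; that margin is on the change of level alone. On this step: -57.1 kcal/mol less 5.2 kcal/mol gives -62.3 kcal/mol; at B3LYP-D3(BJ)/def2-SVP the calculation gives -62.2 kcal/mol, 0.1 kcal/mol away, inside the margin.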